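`CC(=O)[C:2]#[N+:1][O-:5].C[C:6](c1ncco1)=[O:9]`

Notes to self on this step, starting from the drawn structures. In the left-hand molecule C2 is the carbon of the nitrile oxide unit. It carries an acetyl group, and the ketone carbonyl of that group stands directly beside C2. N1 sits between C2 and O5, with a formal plus charge on N1 and a formal minus charge on O5. In the right-hand molecule C6 is a ketone carbon, double-bonded to O9, and it carries a methyl group and an oxazole ring, attached through the ring carbon that stands between the ring nitrogen and the ring oxygen. The whole step as drawn: `CC(=O)[C:2]#[N+:1][O-:5].C[C:6](c1ncco1)=[O:9]>>CC(=O)[C:2]1=[N:1][O:5][C@@:6](C)(c2ncco2)[O:9]1`

As drawn, from left to right, this step is a 1,3-dipolar cycloaddition of a nitrile oxide to a carbonyl group.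

Reading the two sides against each other, two bonds form: C2-O9 and O5-C6. The product holds a new ring of five atoms. Going round it from C2, the sequence is N1, O5, C6, O9, and back to C2. O9-C6 drops to a single bond. C2-N1 is drawn triple on the left and double on the right. N1-O5 is drawn single on both sides, and the formal charges on N1 and O5 are gone in the product. The acetyl group now stands on C2 of the ring, and C6 holds the methyl group and the oxazole ring, both drawn unchanged on the two sides.

The path has a single stage. For the numbers, energies are given in electronic energy at B3LYP-D3(BJ)/def2-SVP in the gas phase, unless something else is named, and a barrier is counted from the complex of the two partners. Also, charges are IAO charges and bond orders are Wiberg bond orders in the IAO basis.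

Now the path. The pairs to watch are C2 with O9 and O5 with C6. In the calculation, at 4% of the stretch of the path in which the bonds change the electronic energy at B3LYP-D3(BJ)/def2-SVP in the gas phase is 10.0 kcal/mol above the complex of the two partners, with C2-O9 at 2.29 Å (bond order 0.06), O5-C6 at 2.55 Å (0.06).

Where does the transition state lie? The transition state comes at 39% of the stretch of the path in which the bonds change. Note for later: judged by how far the bond changes have come at the transition state, 30% on average (under 40% early, over 60% late), the transition state is early; the per cent of the stretch says where it lies on the way, which is another measure.

How high is the barrier? The calculation puts the step at a barrier of 18.3 kcal/mol in electronic energy above the complex of the two partners at B3LYP-D3(BJ)/def2-SVP in the gas phase. Right next to it stands a barrier of 19.7 kcal/mol in electronic energy above the complex of the two partners at ωB97M-V/def2-TZVP//B3LYP-D3(BJ)/def2-SVP in the gas phase.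

And what do C2-O9 and O5-C6 look like at the transition state? On the computed path, at 39% of the stretch of the path in which the bonds change the electronic energy at B3LYP-D3(BJ)/def2-SVP in the gas phase is 18.3 kcal/mol above the complex of the two partners, with C2-O9 at 1.89 Å (bond order 0.37), O5-C6 at 2.25 Å (0.23).

At 39% of that stretch the path is not yet at its end: the energy there lies 34.7 kcal/mol above the minimum at the product end of the path. Across the step the calculation has a reaction energy in electronic energy between the minima at the two ends of the path at B3LYP-D3(BJ)/def2-SVP in the gas phase that comes to -16.4 kcal/mol. With the geometries unchanged, a better level, ωB97M-V/def2-TZVP, gives this step a reaction energy of -27.1 kcal/mol.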